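`COC[C:7]1=[CH:5][C@H:6](c2ccccc2)[N:9]=[N:1][CH2:2]1`

Notes to self on one cyclic azo compound losing its nitrogen. The ring is six-membered. C6 carries the phenyl group and is bonded to N9. C2 is a methylene bonded to N1. C7 carries the methoxymethyl group and is double-bonded to C5, while N9 and N1 are joined by a double bond. The reaction as drawn is `COC[C:7]1=[CH:5][C@H:6](c2ccccc2)[N:9]=[N:1][CH2:2]1>>COC[C:7](/[CH:5]=[CH:6]\c1ccccc1)=[CH2:2].[N:9]#[N:1]`.

The step drawn here, read from left to right, is a retro-Diels-Alder loss of dinitrogen from a 3,6-dihydropyridazine to a diene.

Reading the drawing: C6-N9 and C2-N1 break. C6-C5 and C7-C2 each rise to a double bond, C5-C7 drops to a single bond, and N1-N9 rises to a triple bond.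

The forecaster reasoned that a cyclic azo compound of this ring size should be thermally fragile. It expected the benzylic position at C6 to weaken C6-N9. The forecaster reasoned that the phenyl group would end up conjugated with the new double bond, and that the transition state should profit from that delocalization. The forecaster thought the reaction energy should be strongly one-sided. It reasoned that forming dinitrogen and a conjugated diene would dominate that energy.

Now the height of the climb. To fix the conventions, the level is ωB97M-V/def2-TZVP//B3LYP-D3(BJ)/def2-SVP in the gas phase and the energies are given in electronic energy, unless something else is named; a barrier is counted from the reactant at its lowest located minimum. The calculation finds a barrier in electronic energy above the reactant at its lowest located minimum at ωB97M-V/def2-TZVP//B3LYP-D3(BJ)/def2-SVP in the gas phase that comes to 14.5 kcal/mol.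

The blind forecast of 22.0 kcal/mol for the barrier in electronic energy above the reactant at its lowest located minimum at ωB97M-V/def2-TZVP//B3LYP-D3(BJ)/def2-SVP in the gas phase lies 7.5 kcal/mol over the calculated value.

Next on the ladder of energies comes a barrier in electronic energy with zero-point energy above the reactant at its lowest located minimum at ωB97M-V/def2-TZVP//B3LYP-D3(BJ)/def2-SVP in the gas phase that comes to 13.3 kcal/mol. Going from electronic energy to electronic energy with zero-point energy at B3LYP-D3(BJ)/def2-SVP in the gas phase lowers the barrier, counted from the reactant at its lowest located minimum, by 1.2 kcal/mol. Enthalpy brings a barrier in enthalpy above the reactant at its lowest located minimum at ωB97M-V/def2-TZVP//B3LYP-D3(BJ)/def2-SVP in the gas phase that comes to 13.3 kcal/mol. Then free energy: the step has a barrier in free energy (harmonic, 1 atm) above the reactant at its lowest located minimum at ωB97M-V/def2-TZVP//B3LYP-D3(BJ)/def2-SVP in the gas phase that comes to 14.2 kcal/mol. Treating the soft vibrations differently gives a barrier in free energy (low modes after Grimme, 1 atm) above the reactant at its lowest located minimum at ωB97M-V/def2-TZVP//B3LYP-D3(BJ)/def2-SVP in the gas phase that comes to 13.8 kcal/mol. Going from electronic energy to free energy (low modes after Grimme, 1 atm) at B3LYP-D3(BJ)/def2-SVP in the gas phase moves the barrier, counted from the reactant at its lowest located minimum, by 0.7 kcal/mol, which counts as about the same.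

The standard state of a free energy for dissolved species is the reference concentration at which each species is counted. On that molar reference the step has a barrier in free energy (harmonic, 1 M) above the reactant at its lowest located minimum at ωB97M-V/def2-TZVP//B3LYP-D3(BJ)/def2-SVP in the gas phase that comes to 14.2 kcal/mol. The soft-mode version reads as a barrier in free energy (low modes after Grimme, 1 M) above the reactant at its lowest located minimum at ωB97M-V/def2-TZVP//B3LYP-D3(BJ)/def2-SVP in the gas phase that comes to 13.8 kcal/mol.

Now where the step leads. The path closes with a reaction energy of -36.9 kcal/mol in electronic energy between the minima at the two ends of the path at ωB97M-V/def2-TZVP//B3LYP-D3(BJ)/def2-SVP in the gas phase. The calculation also reports a reaction energy of -33.3 kcal/mol in electronic energy between the minima at the two ends of the path at B3LYP-D3(BJ)/def2-SVP in the gas phase. It further records a reaction energy of -33.9 kcal/mol in electronic energy between the separate, relaxed molecules of the two sides at ωB97M-V/def2-TZVP//B3LYP-D3(BJ)/def2-SVP in the gas phase.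

The blind forecast of -48.0 kcal/mol for the reaction energy in electronic energy between the separate, relaxed molecules of the two sides at ωB97M-V/def2-TZVP//B3LYP-D3(BJ)/def2-SVP in the gas phase lies 14.1 kcal/mol under the calculated value.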